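Bonds to make and break, read off `C/[N:6]=[CH:5]/[O:1][CH:8]=O>>C[N:6]([CH:5]=[O:1])[CH:8]=O`: N6-C8 forms and O1-C8 breaks. The step drawn here, read from left to right, is a Mumm rearrangement. The left side is one open-chain molecule. N6 carries a methyl group and is double-bonded to C5. C5 carries a hydrogen and a single bond to O1. O1 links C5 to C8, a formyl carbon with its own hydrogen and a doubly bound oxygen that has no label. The right side is also one open-chain molecule, with N6 as its centre: the methyl group, C5 and C8 are all bonded to this nitrogen. C5-O1 rises to a double bond and C5-N6 drops to a single bond. C5 is a formyl carbon here, with O1 as its oxygen, and the doubly bound oxygen on C8 is the second carbonyl oxygen of the molecule. The left side holds one carbonyl group; the right side holds two.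

Both reaction energies are taken between the reactant and the product, each at its lowest located minimum, the reactant side's energy being taken off the product side's; the class is one in which one molecule becomes another; a single level serves throughout, B3LYP-D3(BJ)/def2-SVP in the gas phase, for geometries and harmonic frequencies too; each species counts as an ideal gas at 1 atm, 298.15 K. In electronic energy the reaction energy is -23.0 kcal/mol, in free energy -22.0 kcal/mol: this step's correction comes to +1.0 kcal/mol. +0.5 kcal/mol is the entropy term by itself: with the count of molecules unchanged, translation carries over and rotation nearly so; zero-point energy and thermal enthalpy make up the other +0.5 kcal/mol of the correction. Leaving the class aside and counting all 14,077 computed steps in which one molecule becomes another, none larger than 26 non-hydrogen atoms, the corrections centre on a median of 0.0 kcal/mol, with four in five between -1.7 kcal/mol and +2.8 kcal/mol; so a step of no known class is estimated by its electronic reaction energy unchanged, with 2.8 kcal/mol as the margin. Set apart as this class, 147 counted steps show a median correction of +1.7 kcal/mol, with +1.0 kcal/mol to +2.3 kcal/mol for four in five; the step told here stands at the lower end of that range. Knowing the class sharpens the estimate: add 1.7 kcal/mol to the electronic reaction energy of a further step to reach the one in free energy, margin 0.7 kcal/mol, as far as that range reaches from the median; both margins are on the correction between the two kinds of energy, neither on the level's own error. This step by the coarser rule: -23.0 kcal/mol unchanged, against -22.0 kcal/mol from the calculation, a gap of 1.0 kcal/mol, inside that rule's margin of 2.8 kcal/mol. By the class's median, -23.0 kcal/mol plus 1.7 kcal/mol, the estimate for this step is -21.3 kcal/mol: a gap of 0.7 kcal/mol to the computed -22.0 kcal/mol, inside the class's margin of 0.7 kcal/mol; of the two the class's rule lands nearer.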